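The groups on and next to the reacting atoms can be read off the drawn reaction: `CS[C:6]1=[CH:10][C@@H:1]2[O:2][C:11](=O)[C@@:3]1(C(F)(F)F)[CH:7]=[CH:8]2>>O=[C:11]=[O:2].CS[c:6]1[c:3](C(F)(F)F)[cH:7][cH:8][cH:1][cH:10]1`.

As drawn, from left to right, this step is a retro-Diels-Alder loss of carbon dioxide from the bicyclic adduct of a 2-pyrone and an alkyne.

What does each bridgehead carry? C3 carries the trifluoromethyl group, and its other three bonds run to C6, C7 and the carbonyl carbon C11. C1 carries a hydrogen, and its other three bonds run to O2, C8 and C10.

What stands next to the bridgeheads? Beside C3 lies C6, which bears a methylthio group and is drawn double to C10, a carbon with one hydrogen that is bonded to C1. C7 and C8, each with one hydrogen, form the second drawn double bond of the adduct.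

How are the bridgeheads linked? Three bridges of two atoms each join them: C6 and C10, C7 and C8, O2 and C11. Any two of these bridges make up a six-membered ring with C1 and C3.

Which bonds break? Two do, C3-C11 and C1-O2, and they are the bonds that tie the O2-C11 bridge to the bridgeheads. That bridge departs as `O=[C:11]=[O:2]`, and O2-C11 rises to a double bond.

What is new in the remaining molecule? C1, C10, C6, C3, C7 and C8 now make up the benzene ring of `CS[c:6]1[cH:10][cH:1][cH:8][cH:7][c:3]1C(F)(F)F`. C3-C7, C3-C6, C8-C1 and C1-C10, drawn single in the adduct, gain double-bond character, and C7-C8 and C6-C10, drawn double there, become bonds of the new ring. On neighbouring ring atoms, C3 now bears the trifluoromethyl group and C6 the methylthio group, while C1 bears a hydrogen and no oxygen.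

Both barriers are electronic energies in the gas phase, counted from the reactant at its lowest located minimum, on geometries from B3LYP-D3(BJ)/def2-SVP.

+5.2 kcal/mol: by so much this step's barrier moves from B3LYP-D3(BJ)/def2-SVP, 13.5 kcal/mol, to ωB97M-V/def2-TZVP, 18.7 kcal/mol. In its class, 357 steps computed alike, the same change comes to +4.8 kcal/mol in the median and to between +4.3 kcal/mol and +5.3 kcal/mol in eight of ten: this step lies inside that span. Take the barrier at B3LYP-D3(BJ)/def2-SVP of a next step computed alike and add the median of its class; the barrier at ωB97M-V/def2-TZVP should lie within 0.5 kcal/mol of that: the sum lay that near in eight of ten or more of the steps counted. This step's own barriers, 13.5 kcal/mol at B3LYP-D3(BJ)/def2-SVP and 18.7 kcal/mol at ωB97M-V/def2-TZVP, differ by 5.2 kcal/mol; once the median is added the distance is 0.4 kcal/mol (the sum: 18.3 kcal/mol): within the allowance. This step belongs to the 357 steps counted.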